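How high is the barrier of this step, and how much does the number depend on the level of theory?

Let us begin with the drawing: `COC(=O)[CH:5]=[N+:6]=[N-:2].C1CC[C:8](=[S:3])CC1>>COC(=O)[C@@H:5]1[N:6]=[N:2][C:8]2(CCCCC2)[S:3]1`. C5 carries one hydrogen and the methyl ester group, and it is doubly bonded to N6, which bears the formal plus charge. N2, at the end of the chain, bears the formal minus charge. On the other side, C8 is a member of a six-membered carbon ring and is doubly bonded to S3, which has no other substituent. Two bonds must form, C5-S3 and N2-C8. C5-N6 drops to a single bond, and S3-C8 drops to a single bond as well. The product has a five-membered ring of C5, N6, N2, C8 and S3, and C8 belongs to both of its rings.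

The step drawn here, read from left to right, is a 1,3-dipolar cycloaddition of a diazo compound to a thiocarbonyl group.

The saddle point and the minima on both sides were optimised at B3LYP-D3(BJ)/def2-SVP, and every other level here is a single point on those structures. In the optimised saddle point, the reacting atoms form a ring of five atoms, and the arrangement is s-cis: the oxygen of the carbonyl group on C5 stands on the same side of its bond to C5 as the double bond C5-N6.

Two questions are open now. How high is the barrier at each level? And how far does each single point lie from the geometry's own level?

The level is B3LYP-D3(BJ)/def2-SVP in the gas phase, the energies are given in electronic energy and a barrier is counted from the separated molecules, unless something else is named. For the optimised saddle point, the calculation gives a barrier of 6.7 kcal/mol in electronic energy above the separated molecules at B3LYP-D3(BJ)/def2-SVP in the gas phase. A single point on those structures brings a barrier of 11.7 kcal/mol in electronic energy above the separated molecules at ωB97M-V/def2-TZVP//B3LYP-D3(BJ)/def2-SVP in the gas phase. The remaining single point yields a barrier of 15.1 kcal/mol in electronic energy above the separated molecules at ωB97X-D/def2-TZVP//B3LYP-D3(BJ)/def2-SVP in the gas phase.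

Now look at the two ends of the step, the reactants and the product. Here the optimised structures have a -25.0 kcal/mol reaction energy in electronic energy between the separate, relaxed molecules of the two sides at B3LYP-D3(BJ)/def2-SVP in the gas phase. The first single point brings a -29.3 kcal/mol reaction energy in electronic energy between the separate, relaxed molecules of the two sides at ωB97M-V/def2-TZVP//B3LYP-D3(BJ)/def2-SVP in the gas phase. The second one yields a -24.6 kcal/mol reaction energy in electronic energy between the separate, relaxed molecules of the two sides at ωB97X-D/def2-TZVP//B3LYP-D3(BJ)/def2-SVP in the gas phase.

Back to the saddle point, taking the levels in the same order. What separates each single point from the geometry's own level? For the first of the two, in electronic energy in the gas phase, the change from B3LYP-D3(BJ)/def2-SVP to ωB97M-V/def2-TZVP//B3LYP-D3(BJ)/def2-SVP raises the barrier, counted from the separated molecules, by 5.0 kcal/mol. For the second, in electronic energy in the gas phase, the change from B3LYP-D3(BJ)/def2-SVP to ωB97X-D/def2-TZVP//B3LYP-D3(BJ)/def2-SVP raises the barrier, counted from the separated molecules, by 8.4 kcal/mol.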